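Student: How does the aryl radical in this molecule reach the allyl group, and how high is the barrier?

Tutor: Let us begin with the drawing: `Cc1c(F)[c:4]c(N(C[CH:3]=[CH2:6])C(=O)C2CCCCCC2)c(=O)n1Cc1ccc(F)cc1>>Cc1c(F)[c:4]2c(c(=O)n1Cc1ccc(F)cc1)N(C(=O)C1CCCCCC1)C[CH:3][CH2:6]2`. The open valence stands on C4. One neighbour of C4 bears a fluorine atom, and the other neighbour bears a nitrogen atom. That nitrogen carries two groups: a cycloheptanecarbonyl group and the allyl group, whose methylene is bonded to C3. C3 is double-bonded to C6, the terminal carbon. On the right of the drawing, C6 is bonded to C4, and C3 carries the open valence. This is a six-membered ring closure by an aryl radical on an allyl group. Which bonds change? C6-C4 forms, and C6-C3 turns into a single bond.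

Now picture the saddle point. How far apart are C6 and C4 there, and how long is C6-C3? The transition state has a C6-C4 distance of 2.33 Å at the saddle and a C6-C3 distance of 1.35 Å at the saddle point. What do the pictures on either side show? The drawn double bond has C6-C3 at 1.32 Å at the path's start. The finished ring has C6-C4 at 1.50 Å in the path's last minimum and a C6-C3 distance of 1.49 Å at the path's product end.

Now the energy: how high is the saddle point, and where does the step finish? For the energies, note that gas-phase electronic energy is meant, counted from the starting minimum. The origin of the energies and structures is OrbMol v2, a neural network potential. The climb comes out as a barrier of 4.6 kcal/mol. Closing the ring comes with a -38.7 kcal/mol reaction energy, between the path's two minima. A single starting conformer lies behind the barrier. The potential imitates ωB97M-V/def2-TZVPD.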